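What a forecaster had in this case was the drawing and the list of bonds that change, along with the level and the medium; no number of the calculation was in view. The reaction as drawn is `C[C:7](C)=[N:9][C:4](N)=[C:2](C)C>>C[C:7]1(C)[N:9]=[C:4](N)[C:2]1(C)C`. Read from the left, this is an open chain of four atoms, C7, N9, C4 and C2, with two methyl groups on each of C7 and C2 and an amino group on C4. The ends of that chain, C7 and C2, are joined on the right, so a four-membered ring closes. C7-C2 forms as a new bond, C4-C2 drops to a single bond, C4-N9 rises to a double bond and C7-N9 drops to a single bond.

The forecaster reasoned that nothing would break outright in this electrocyclic closure. It argued that the whole cost would lie in lost conjugation, in making the small ring and in twisting the ends of the chain. It pictured a stretch of the path on which the old pi bonding would be spent while the new bond would still be unfinished. The forecaster expected the methyl groups on both ends to add to the barrier and to keep the C7-C2 distance a little stretched. The forecaster thought the amino group on C4 would stabilise the open chain, and it reasoned that this would raise the price of closing further. It concluded that the closure should be uphill, and it expected a late transition state that would look like the ring.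

The calculation locates a single imaginary frequency of 347i cm-1, and the path runs in one stage. Unless something else is named, an energy here is an electronic energy at ωB97M-V/def2-TZVP on geometries from B3LYP-D3(BJ)/def2-SVP in the gas phase, and a barrier is counted from the minimum at the reactant end of the path. For the closure the computed path has a barrier in electronic energy above the minimum at the reactant end of the path at ωB97M-V/def2-TZVP//B3LYP-D3(BJ)/def2-SVP in the gas phase that comes to 36.9 kcal/mol. The blind forecast of 40.0 kcal/mol for the barrier in electronic energy above the minimum at the reactant end of the path at ωB97M-V/def2-TZVP//B3LYP-D3(BJ)/def2-SVP in the gas phase lies 3.1 kcal/mol over the calculated value. The step as a whole comes to a reaction energy of -2.9 kcal/mol in electronic energy between the minima at the two ends of the path at ωB97M-V/def2-TZVP//B3LYP-D3(BJ)/def2-SVP in the gas phase. The blind forecast that the closure would be uphill does not hold at this level.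

For the new bond, the optimised geometries have C7-C2 at 1.60 Å at the product end of the path and C7-C2 at 2.25 Å at the transition state. The forecast of 2.20 Å for C7-C2 is 0.05 Å shorter than the calculated value and counts as a hit.

By bond order is meant the Wiberg bond order in the IAO basis, by charge the IAO charge, at B3LYP-D3(BJ)/def2-SVP. One end of the new bond has -0.10 e on C2 at the reactant end of the path and -0.09 e on C2 at the transition state. The other end has 0.20 e on C7 at the reactant end of the path and 0.21 e on C7 at the transition state. The new bond itself has a bond order of 0.46 for C7-C2, and C7-C2 stands at 46% of its change in bond order. The three bonds of the old chain show a bond order of 1.22 for C4-C2, a bond order of 1.44 for C4-N9 and a bond order of 1.31 for C7-N9. The blind forecast that the transition state would be late does not hold: this is a central transition state.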